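The two dienes `C=CC(=C)Br` and `C=CC(=C)C(F)(F)F` differ in one group on an inner carbon: bromine in the bromo member, a trifluoromethyl group in the trifluoromethyl member. Each diene meets the same aldehyde, `O=CCc1ccncc1`, which carries a pyridine ring on the carbon beside its carbonyl. With labels on the reacting atoms, the bromo member reads `Br[C:5]([CH:4]=[CH2:3])=[CH2:9].c1cc(C[CH:6]=[O:2])ccn1>>Br[C:5]1=[CH:4][CH2:3][C@@H:6](Cc2ccncc2)[O:2][CH2:9]1`. Two bonds form: C3-C6 joins the unsubstituted end of the diene to the aldehyde carbon, and C9-O2 joins the carbonyl oxygen to the other end of the diene. In the same step C6-O2 drops to a single bond, C3-C4 and C5-C9 drop to single bonds, and C4-C5 rises to a double bond. The varied group stands on C5, and C5 takes part in neither new bond. C5 is bonded directly to C9 and stands two bonds away from C3. The reacting atoms form a ring of six atoms at the endo transition state of each member.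

From these structures the diene would be expected to act as the electron donor and the carbonyl as the acceptor. The forecaster reasoned that C3 would attack the carbonyl carbon C6 as the nucleophilic end of the diene. It reasoned that whatever drained electron density from the diene would raise the barrier. The trifluoromethyl group should pull strongly and should have no lone pair to push back; it should leave C3 a poorer nucleophile. Bromine was thought to pull as well. The forecaster expected its lone pairs to donate into the diene and largely compensate. The forecaster concluded that the bromo member would have the lower barrier, by a gap typical of a single strongly withdrawing group on a donor diene.

Unless something else is named, an energy here is an electronic energy at ωB97M-V/def2-TZVP on geometries from B3LYP-D3(BJ)/def2-SVP in the gas phase and a barrier is counted from the separated molecules. The blind forecast that the bromo member would have the lower barrier does not hold: the barrier in electronic energy above the separated molecules at ωB97M-V/def2-TZVP//B3LYP-D3(BJ)/def2-SVP in the gas phase for the trifluoromethyl member, 21.3 kcal/mol, is lower than that for the bromo member, 24.2 kcal/mol. As for the size of the gap, the blind forecast of 2.0 kcal/mol for the gap by which the bromo member would lie below the other, both barriers taken in electronic energy above the separated molecules at ωB97M-V/def2-TZVP//B3LYP-D3(BJ)/def2-SVP in the gas phase, came out 4.9 kcal/mol too large. Set side by side, the barrier in electronic energy above the separated molecules at ωB97M-V/def2-TZVP//B3LYP-D3(BJ)/def2-SVP in the gas phase of the trifluoromethyl member lies 2.9 kcal/mol below that of the bromo member.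

The group on C5 stands beside C9, and the bond to look at in the saddle points is C9-O2. C9-O2 at the transition state of the bromo member, 2.00 Å, is longer than that bond at the transition state of the trifluoromethyl member, 1.96 Å. The other forming bond, C3-C6, lies two bonds away from C5 at its carbon end. For the progress of the bonds, the bond orders are of Wiberg's kind, in the IAO basis, at B3LYP-D3(BJ)/def2-SVP. On that measure and on distance, the two members are about the same in the C3-C6 distance, the mean share of their change in bond order that the two forming bonds have made and the synchronicity, all at the transition state. Along the reaction path, the transition state is central in both members.

The step ends in the six-membered ring of the product, with its carbon-carbon double bond between C4 and C5. For that end of the path, the reaction energy in electronic energy between the separate, relaxed molecules of the two sides at ωB97M-V/def2-TZVP//B3LYP-D3(BJ)/def2-SVP in the gas phase for the trifluoromethyl member, -31.4 kcal/mol, is lower than that for the bromo member, -30.0 kcal/mol. The same two transition states also carry a second pair of barriers: the barrier in electronic energy above the separated molecules at B3LYP-D3(BJ)/def2-SVP in the gas phase for the bromo member, 18.2 kcal/mol, is higher than that for the trifluoromethyl member, 14.8 kcal/mol.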